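`C=[C:2](C)[C:9](=O)[N:3](N)[CH:1]=O`

Two carbonyl groups sit on one nitrogen atom in this reactant, and that nitrogen, N3, bears an amino group as its third substituent: `C=[C:2](C)[C:9](=O)[N:3](N)[CH:1]=O>>C=[C:2](C)[CH:1]=O.N[N:3]=[C:9]=O`. A carbon-carbon bond forms, a carbon-carbon bond breaks, a carbon-nitrogen bond breaks and a carbon-nitrogen single bond becomes a double bond: this step and the other members of its class, steps that start from one molecule, taken from two public data sets and computed anew, share this pattern of bonds. Membership goes by the changing bonds and by which of them share an atom, not by what else the molecule bears; the largest member has 10 non-hydrogen atoms. The starting material is a single acyclic molecule. C1 is a formyl carbon, bound to N3 and bearing its own hydrogen and oxygen. C9 is the carbonyl carbon of the second group on N3, and its remaining bond runs to C2. C2 is an alkene carbon that carries a methyl group and, through its carbon-carbon double bond, a methylene end. C2 and C1 are joined only through C9 and N3, a path of three bonds. In the step, C9-C2 breaks and N3-C1 breaks, C2-C1 forms as a new bond, and N3-C9 rises to a double bond. At the saddle point the reacting atoms C1, C2, C9 and N3 form a ring of four atoms. Two molecules result: `C=[C:2](C)[CH:1]=O`, an aldehyde in which C1 now bears the alkene carbon C2, and `N[N:3]=[C:9]=O`, an isocyanate with the amino group on N3. In this class one molecule passes through the saddle point; its barriers here are measured from the minimum at the reactant end of the path, at B3LYP-D3(BJ)/def2-SVP, on that level's own geometries and harmonic frequencies, the gas ideal at 1 atm, 298.15 K. Zero-point energy, thermal enthalpy and entropy all change on the way up; the first two changes, and minus the temperature times the third, make the electronic barrier a free energy of activation. This step's barrier: 76.4 kcal/mol in electronic energy, 73.0 kcal/mol in free energy; the correction is -3.4 kcal/mol. By itself the entropy term is -0.5 kcal/mol: on one molecule's way to the saddle point, translation and nearly all rotation stay as they were. Over 151 counted steps of the class: a median correction of -3.0 kcal/mol, -4.1 kcal/mol to -1.5 kcal/mol for four in five; this step's correction lies inside that range. With only the electronic barrier of a further step in hand: take off 3.0 kcal/mol, keep 1.5 kcal/mol as margin; at least four of five counted steps lay inside. For this step the median correction gives 73.4 kcal/mol, the computed barrier 73.0 kcal/mol: a gap of 0.4 kcal/mol, inside the margin.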